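`C[C-:3](C)[NH+:5]=[CH2:6].N[C@H:8]1N[CH2:4]1`

Student: How high is the barrier for this ring expansion, and does the number depend on the level at which I ask?

Tutor: Look at the ring of atoms in which the bonds change. At the saddle point the reacting atoms C3, N5, C6, C4 and C8 form a ring of five atoms. Three of them come from `C[C-:3](C)[NH+:5]=[CH2:6]`: C3 carries two methyl groups and the formal negative charge, N5 carries the formal positive charge and a hydrogen, and C6 is a methylene end. The other two come from `N[C@H:8]1N[CH2:4]1`, a ring of three atoms in which C8 bears an amino group and C4 is a methylene carbon; both are also tied to the ring nitrogen.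

Now read the whole reaction: `C[C-:3](C)[NH+:5]=[CH2:6].N[C@H:8]1N[CH2:4]1>>C[C:3]1(C)[NH:5][CH2:6][CH2:4]N[CH:8]1N`. C3-C8 forms and C6-C4 forms, while C8-C4 breaks. The ring nitrogen of the small ring keeps its bonds to both carbons, so it ends up as a bridge between C4 and C8, and the product `C[C:3]1(C)[NH:5][CH2:6][CH2:4]N[CH:8]1N` is a ring of six atoms as drawn. The drawn double bond C6-N5 drops to a single bond.

Your question needs an energy, and an energy needs a convention. Here barriers are counted from the separated molecules; unless something else is named they are given in electronic energy, in the gas phase, at B3LYP-D3(BJ)/def2-SVP. The saddle point and the minima on both sides were optimised at that level, and every other level is a single point on those structures. What does the geometry's own level give for the climb? The calculation finds a barrier in electronic energy above the separated molecules at B3LYP-D3(BJ)/def2-SVP in the gas phase that comes to 40.8 kcal/mol.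

What do the other levels say of the same saddle point? Take the level closest in name to begin with, where the result is a barrier in electronic energy above the separated molecules at B3LYP/def2-SVP//B3LYP-D3(BJ)/def2-SVP in the gas phase that comes to 49.5 kcal/mol. As a shift, set against B3LYP-D3(BJ)/def2-SVP, B3LYP/def2-SVP//B3LYP-D3(BJ)/def2-SVP raises the barrier, counted from the separated molecules, by 8.7 kcal/mol, both in electronic energy in the gas phase.

Next come the two levels that carry another basis set in their names. One of them yields a barrier in electronic energy above the separated molecules at M06-2X/def2-TZVP//B3LYP-D3(BJ)/def2-SVP in the gas phase that comes to 48.3 kcal/mol, and set against B3LYP-D3(BJ)/def2-SVP, M06-2X/def2-TZVP//B3LYP-D3(BJ)/def2-SVP raises the barrier, counted from the separated molecules, by 7.4 kcal/mol, both in electronic energy in the gas phase.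

The remaining one returns a barrier in electronic energy above the separated molecules at ωB97M-V/def2-TZVP//B3LYP-D3(BJ)/def2-SVP in the gas phase that comes to 47.4 kcal/mol. Here set against B3LYP-D3(BJ)/def2-SVP, ωB97M-V/def2-TZVP//B3LYP-D3(BJ)/def2-SVP raises the barrier, counted from the separated molecules, by 6.5 kcal/mol, both in electronic energy in the gas phase.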